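`C[C:7](=[CH2:3])[CH2:9][S@@:8](C)=[N:1]C(=O)c1ccc(Cl)cc1`

Trust only what is drawn, to begin with. S8 carries a methyl group, a double bond to N1 and the methylene carbon C9. N1 carries a para-chlorobenzoyl group. C9 is joined to C7, which bears a methyl group and a double bond to the methylene end C3. The reaction as drawn is `C[C:7](=[CH2:3])[CH2:9][S@@:8](C)=[N:1]C(=O)c1ccc(Cl)cc1>>C[C:7]([CH2:3][N:1](C(=O)c1ccc(Cl)cc1)[S:8]C)=[CH2:9]`. As drawn, from left to right, this step is a [2,3] rearrangement of an allyl sulfilimine to an N-allyl sulfenamide. Set the two sides against each other: C3-N1 forms and C9-S8 breaks. C3-C7 and N1-S8 drop to single bonds, and C7-C9 rises to a double bond.

What should happen, and in what manner? The forecaster reasoned that the lone pair on N1 should attack C3 in a single concerted stage with no intermediate. The forecaster argued that the cyclic arrangement should keep the barrier down. The forecaster reasoned that the benzoyl group should dull N1 and push the barrier up. The forecaster judged the height of the barrier by weighing these two influences. The forecaster expected the product, with its amide, to be more stable than the charge-separated reactant, so the step should run strongly downhill. The forecaster inferred that such a drop in energy should place the transition state early. The forecaster reasoned that the weak bond C9-S8 should give way first and that C3-N1 should close behind it.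

None of that is evidence yet. Energies are given in electronic energy at B3LYP-D3(BJ)/def2-SVP in the gas phase and a barrier is counted from the minimum at the reactant end of the path, unless something else is named. The bond orders are of Wiberg's kind, in the IAO basis and the charges are IAO charges.

How far does N1 stand from C3 at the first point checked? The point at 3% of the stretch of the path in which the bonds change has an electronic energy at B3LYP-D3(BJ)/def2-SVP in the gas phase of 9.9 kcal/mol above the minimum at the reactant end of the path, with 2.92 Å for C3-N1 (bond order 0.02), 1.96 Å for C9-S8 (0.77).

Where does the transition state lie? The transition state comes at 49% of the stretch of the path in which the bonds change.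

And where do C3-N1 and C9-S8 stand at that point? The point at 49% of the stretch of the path in which the bonds change has an electronic energy at B3LYP-D3(BJ)/def2-SVP in the gas phase of 17.4 kcal/mol above the minimum at the reactant end of the path, with 2.35 Å for C3-N1 (bond order 0.24), 2.48 Å for C9-S8 (0.37). From the point at 49% of that stretch the energy has 35.5 kcal/mol yet to fall to the minimum at the product end of the path. The calculation gives a -18.1 kcal/mol reaction energy in electronic energy between the minima at the two ends of the path at B3LYP-D3(BJ)/def2-SVP in the gas phase.

Which of C3-N1 and C9-S8 moves first? The blind forecast that C9-S8 would change before C3-N1 along the path holds: along the path C3-N1 lags behind C9-S8.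

How far have the two bonds come at the transition state? The blind forecast that the transition state would be early does not hold: the two forming and breaking bonds have made 41% of their change in bond order at the transition state, on average: by that measure (under 40% early, over 60% late) it is central; where it lies on the way, in per cent of the stretch, is another measure.

How many stages does the path run in? The blind forecast that the path would run in one stage holds: the path runs in one stage.

How high is the climb? The larger basis on the same geometry yields a barrier of 28.6 kcal/mol in electronic energy above the minimum at the reactant end of the path at ωB97M-V/def2-TZVP//B3LYP-D3(BJ)/def2-SVP in the gas phase. The path's own profile has a barrier of 17.4 kcal/mol in electronic energy above the minimum at the reactant end of the path at B3LYP-D3(BJ)/def2-SVP in the gas phase. The blind forecast of 22.0 kcal/mol for the barrier in electronic energy above the minimum at the reactant end of the path at B3LYP-D3(BJ)/def2-SVP in the gas phase turned out 4.6 kcal/mol too high. A basis as small as def2-SVP describes oxidised sulfur poorly. B3LYP-D3(BJ)/def2-SVP puts this step's reaction energy too low: on the same geometries ωB97M-V/def2-TZVP gives -12.2 kcal/mol.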